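`CCC[CH2:1][CH2:7][N+:9](C)(C)[O-:8]`

H1-O8 has to form, while H1-C1 and C7-N9 have to break, and C1-C7 rises to a double bond. These changes turn `CCC[CH2:1][CH2:7][N+:9](C)(C)[O-:8]` into `[CH2:7]=[CH:1]CCC` and `C[N:9](C)[OH:8]`. In the reactant, N9 carries a positive formal charge and two methyl groups, O8 carries the negative formal charge, and C7 links N9 to C1, which bears H1 and the propyl chain. Read along the molecule, O8, N9, C7, C1 and H1 are linked in that order. The oxygen stays on the nitrogen in the product, and neither product carries a formal charge.

How high does the saddle point of this step stand above the reactant? And how does that height change when the structures stay as they are and the energy is evaluated at other levels? One saddle point can carry several barriers, each correct for its own convention, so the convention comes before the number. Here the level is ωB97M-V/def2-TZVP//B3LYP-D3(BJ)/def2-SVP in the gas phase and the energies are given in electronic energy, unless something else is named; a barrier is counted from the reactant at its lowest located minimum. For this step the calculation finds a barrier of 27.8 kcal/mol in electronic energy above the reactant at its lowest located minimum at ωB97M-V/def2-TZVP//B3LYP-D3(BJ)/def2-SVP in the gas phase.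

That number belongs to one level. The saddle point and the minima keep their structures through the comparison that comes next, and the energy evaluation alone changes. Across five levels, on the geometries optimised at B3LYP-D3(BJ)/def2-SVP, the saddle point's and those of the minima on both sides, the barrier in electronic energy above the reactant at its lowest located minimum in the gas phase comes to 19.7 kcal/mol at B3LYP-D3(BJ)/def2-SVP, 21.9 kcal/mol at B3LYP/6-31G(d), 23.3 kcal/mol at B3LYP-D3(BJ)/6-31G(d), 28.6 kcal/mol at M06-2X/6-311+G(d,p) and 27.8 kcal/mol at ωB97M-V/def2-TZVP. These calculations name no level as the correct one; they give the number that each level assigns to one saddle point. What separates three of these levels from the level that produced the geometries? In the calculation, set against B3LYP-D3(BJ)/def2-SVP, B3LYP/6-31G(d)//B3LYP-D3(BJ)/def2-SVP raises the barrier, counted from the reactant at its lowest located minimum, by 2.2 kcal/mol, both in electronic energy in the gas phase. Next, set against B3LYP-D3(BJ)/def2-SVP, B3LYP-D3(BJ)/6-31G(d)//B3LYP-D3(BJ)/def2-SVP raises the barrier, counted from the reactant at its lowest located minimum, by 3.6 kcal/mol, both in electronic energy in the gas phase. Finally, set against B3LYP-D3(BJ)/def2-SVP, M06-2X/6-311+G(d,p)//B3LYP-D3(BJ)/def2-SVP raises the barrier, counted from the reactant at its lowest located minimum, by 8.9 kcal/mol, both in electronic energy in the gas phase.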